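`C/[N:7]=[N+:6](\C)[N-:3]C(=O)CC#N.Br[C:1]#[CH:4]>>C[N:7]1[N:6](C)[N:3](C(=O)CC#N)[C:1](Br)=[CH:4]1`

`C/[N:7]=[N+:6](\C)[N-:3]C(=O)CC#N.C[C:1]#[CH:4]>>C[N:7]1[N:6](C)[N:3](C(=O)CC#N)[C:1](C)=[CH:4]1`

One class holds both reactions shown: taken from left to right as drawn, either one is a 1,3-dipolar cycloaddition of an azimine to an alkyne.

Same azimine on the left in both: a chain of N7, N6 and N3, with a methyl group on N7, another on N6 and the cyanoacetyl group on N3. N7 is doubly bonded to N6, N6 carries the formal positive charge and N3 the formal negative charge. Its partner on the left is a terminal alkyne, C1 triply bonded to C4, with the hydrogen on C4. The right-hand side of both is one neutral molecule, a five-membered ring of N7, N6, N3, C1 and C4. Two bonds form, the same pair in both reactions: N7-C4 is a new bond, joining the terminal nitrogen to the hydrogen-bearing alkyne carbon, and N3-C1 is a new bond, joining the acylated nitrogen to the other alkyne carbon. No bond is lost outright. N7-N6 drops to a single bond, and C4-C1, triple on the left, is a double bond on the right. The formal charges on N6 and N3 are gone. The one changed group stands on C1: a bromine atom in the bromo member, a methyl group in the methyl member. On the left it sits on an alkyne carbon, on the right on a ring carbon, and on either side that carbon is an atom whose bonds change.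

The four reaction energies are electronic energies, computed for the gas phase; structures are not part of the comparison: reactants and products are those optimised at B3LYP-D3(BJ)/def2-SVP for both levels; right-hand side less left-hand side, taken between the separate, relaxed molecules of the two sides: that is either member's reaction energy; lower means more negative or less positive, and a lower member is named only where the two differ by more than 1.0 kcal/mol.

At B3LYP/def2-SVP, -56.4 kcal/mol is computed as the reaction energy of the bromo member, -55.6 kcal/mol as that of the methyl member: too close to call, the difference being 0.8 kcal/mol.

The bromo member's reaction energy at B3LYP-D3(BJ)/def2-SVP amounts to -63.2 kcal/mol, the methyl member's to -61.9 kcal/mol; the two differ by 1.3 kcal/mol, with the bromo member the lower.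

The difference, the methyl member's reaction energy less the bromo member's, is itself a reaction energy: that of a formal exchange, the methyl member's reaction run forwards and the bromo member's run backwards.

As the level changes, the bromo member's reaction energy shifts by -6.8 kcal/mol, the methyl member's by -6.3 kcal/mol; the difference reads +0.8 kcal/mol at B3LYP/def2-SVP and +1.3 kcal/mol at B3LYP-D3(BJ)/def2-SVP and so changes by 0.5 kcal/mol.

Within the class (570 counted pairs from 377 reactions), a reaction energy shifts by 8.0 kcal/mol in the median, a difference by 0.4 kcal/mol (sizes only); eight in ten differences change by 0.9 kcal/mol at most; 460 pairs can be ranked at B3LYP/def2-SVP, and at B3LYP-D3(BJ)/def2-SVP the ranking is unchanged in 424, reversed in none and lost, as too close, in 36; this pair is one of the pairs counted for the class.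

Looking ahead to the next pair of this class, no correction is applied: the difference at B3LYP/def2-SVP is taken over at B3LYP-D3(BJ)/def2-SVP, and eight times out of ten that misses by 0.9 kcal/mol or less; of the 460 ranked pairs the ranking survives in 424; for a single reaction energy the median shift is 8.0 kcal/mol: at least twice a difference's 0.4 kcal/mol; what is measured is the change of level, not the error of either level.

For this pair the rule is off by 0.5 kcal/mol, a miss within the 0.9 kcal/mol that covers eight pairs in ten; no ranking can be given at B3LYP/def2-SVP; at B3LYP-D3(BJ)/def2-SVP the bromo member is the lower.

How often such an estimate holds was counted on some computed cases of the class; for further cases it may hold less often.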